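`C=C[C:1](C(=O)OC)=[N+:6]=[N-:2].N#C[C:7](C#N)=[CH2:4]`

Which groups sit on the reacting atoms? C1 carries a vinyl group and a methyl ester group, and it is double-bonded to N6, which in turn is double-bonded to the terminal N2. This is a diazo unit with a formal plus charge on N6 and a formal minus charge on N2. In the partner, C7 carries two cyano groups and is double-bonded to C4, a methylene end with two hydrogens. The reaction as drawn is `C=C[C:1](C(=O)OC)=[N+:6]=[N-:2].N#C[C:7](C#N)=[CH2:4]>>C=C[C@@:1]1(C(=O)OC)[N:6]=[N:2][CH2:4][C:7]1(C#N)C#N`.

Which atoms does the drawing join? C1 links to C7, the carbon with the two cyano groups, and the terminal N2 links to the methylene end C4. Two bonds form, one at each end of the diazo unit, and both belong to the same step. The product holds a five-membered ring, which runs C1, N6, N2, C4, C7 and back to C1.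

What becomes of the substituents? The vinyl group, the ester group and the two cyano groups stay as they are in the drawing. C1 now bears four different neighbours: the vinyl group, the ester group, N6 and C7. It is drawn with one defined configuration. C7 bears its two cyano groups, C1 and C4, and C4 is a ring methylene between N2 and C7. N6 and N2 stand joined by a double bond inside the ring.

What shape do the reacting atoms take on the way there? The transition state has them in a ring of five atoms, and the ester carbonyl group is s-trans to the reacting C1-N6 double bond.

How high is the barrier of this one step?

Energies are electronic, at B3LYP-D3(BJ)/def2-SVP; the barrier is counted from the complex of the two partners; each number in a solvent rests on single points at the gas-phase geometries and is set against the gas phase; 0.5 kcal/mol or less counts as about the same. For this step the calculation finds a barrier of 15.7 kcal/mol in the gas phase. Acetonitrile lowers the barrier by 0.5 kcal/mol in the conductor-like model and lowers it by 1.2 kcal/mol in SMD: the first counts as about the same as in the gas phase. Toluene lowers the barrier by 0.3 kcal/mol in the conductor-like model and lowers it by 0.7 kcal/mol in SMD: the first counts as about the same as in the gas phase. Between the two solvents in the conductor-like model the barrier differs by 0.2 kcal/mol, which counts as about the same.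

By charge is meant the IAO charge. The labelled atoms are C1, N6 and N2 of the diazo unit and C7 and C4 of the carbon-carbon double bond: at them C1-C7 forms, N2-C4 forms, C1-N6 drops to a single bond, C7-C4 drops to a single bond, and N6-N2 is drawn double on both sides. Signs aside, the labelled atoms bear 0.20 e less charge at the transition state than at the reactant end of the path. Of every 100 steps computed alike whose labelled atoms bear over 0.10 e less charge, signs aside, at the transition state, acetonitrile in the conductor-like model lowers the barrier in 31, leaves it about the same in 36 and raises it in 33: this step is one of the 36 with about the same barrier; in SMD acetonitrile lowers this step's barrier.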